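`CCC[C:9](/[CH:5]=[CH:4]\[CH3:3])=[O:6]>>CCC/[C:9](=[CH:5]/[CH:4]=[CH2:3])[OH:6]`

`O=[N+]([O-])c1ccc([C:9](/[CH:5]=[CH:4]\[CH3:3])=[O:6])cc1>>O=[N+]([O-])c1ccc(/[C:9](=[CH:5]/[CH:4]=[CH2:3])[OH:6])cc1`

Taken from left to right as drawn, each of the two reactions is a [1,5] sigmatropic shift of hydrogen from a methyl group, cis to the carbonyl group, to the oxygen of an enone or enal, giving a dienol.

Same in both members: the named atoms O6, C9, C5, C4, C3 and H3, and the bond changes among them. The left-hand side of each member is the enone, with the carbonyl group at C9 and the methyl group C3 on C4, H3 being one of the hydrogens of that methyl group. The right-hand side of each member is the dienol, with the former H3 on O6 as the hydroxyl group on C9. The H3-O6 bond forms, and the H3-C3 bond breaks. Along the chain, C3-C4 rises to a double bond, C5-C9 rises to a double bond, C4-C5 drops to a single bond, and C9-O6 drops to a single bond. One group differs: propyl in the propyl member, 4-nitrophenyl in the 4-nitrophenyl member. On both sides of each reaction that group is bonded directly to C9, itself an atom whose bonds change. In the 4-nitrophenyl member the nitro group stands further off, on the ring carbon opposite the one bonded to C9.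

Only the medium changes; the reaction energies stay electronic and at B3LYP-D3(BJ)/def2-SVP; right-hand side less left-hand side, taken between the reactant and the product, each at its lowest located minimum: that is either member's reaction energy; structures are not part of the comparison: reactants and products are the gas-phase ones in both media; a difference of 1.0 kcal/mol or less is too close to call; above that, the lower reaction energy is the more negative or less positive one.

In the gas phase, 10.6 kcal/mol is computed as the reaction energy of the propyl member, 8.4 kcal/mol as that of the 4-nitrophenyl member; the difference comes to 2.2 kcal/mol, and the lower value belongs to the 4-nitrophenyl member.

In a conductor-like polarizable continuum model of toluene the reaction energy of the propyl member is 10.0 kcal/mol and that of the 4-nitrophenyl member 7.5 kcal/mol: the 4-nitrophenyl member is lower in reaction energy by 2.5 kcal/mol.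

The difference, the 4-nitrophenyl member's reaction energy less the propyl member's, is itself a reaction energy: that of a formal exchange, the 4-nitrophenyl member's reaction run forwards and the propyl member's run backwards.

The propyl member's reaction energy shifts by -0.6 kcal/mol between the gas phase and the conductor-like model of toluene; the 4-nitrophenyl member's shifts by -0.9 kcal/mol; with its sign, the difference is -2.2 kcal/mol before and -2.5 kcal/mol after the change, 0.3 kcal/mol apart.

From 120 reactions of this class 148 pairs were formed and counted: the median shift of a reaction energy is 0.5 kcal/mol in size, the median change of a difference 0.2 kcal/mol; eight in ten differences change by 0.4 kcal/mol or less; 89 pairs can be ranked in the gas phase, and in the conductor-like model of toluene the ranking is unchanged in 86, reversed in none and lost, as too close, in 3; this pair was itself counted for the class.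

On a further pair from this class, no correction is applied: the difference in the gas phase is taken over in the conductor-like model of toluene, and eight times out of ten that misses by 0.4 kcal/mol or less; in 86 of the 89 ranked pairs the lower member stays the same; for a single reaction energy the median shift is 0.5 kcal/mol: at least twice a difference's 0.2 kcal/mol; whether the continuum model is right in itself, these counts do not say.

For this pair the rule is off by 0.3 kcal/mol, a miss within the 0.4 kcal/mol that covers eight pairs in ten; the 4-nitrophenyl member stays the lower member, in the gas phase and in the conductor-like model of toluene.

How often such an estimate holds was counted on some computed cases of the class; for further cases it may hold less often.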